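`Fc1cccc(-c2ccc[c:1]([N:2]=[N+:5]=[N-:4])[n:8]2)c1>>Fc1cccc(-c2ccc[c:1]3[n:2][n:5][n:4][n:8]23)c1`

`c1cc(-c2ccoc2)[n:8][c:1]([N:2]=[N+:5]=[N-:4])c1>>c1cc(-c2ccoc2)[n:8]2[n:4][n:5][n:2][c:1]2c1`

Each of the two reactions drawn here, read from left to right, is an azide-tetrazole ring closure.

Both reactions start from the same core, a pyridine ring whose nitrogen is N8. The ring carbon C1, bonded to N8, carries an azide group, a chain of three nitrogen atoms running N2, N5, N4, with N2 attached to C1. As drawn, N5 bears a positive formal charge and N4 a negative one. In the 3-fluorophenyl member and the 3-furyl member alike, the terminal azide nitrogen N4 joins the ring nitrogen N8: the N8-N4 bond forms, and no bond breaks as drawn. The one group that differs stands on the other ring carbon bonded to N8. That carbon is next to a reacting atom, and it is itself unlabelled. In the 3-fluorophenyl member the group is a benzene ring with one fluorine, placed meta to the link to the pyridine ring. In the 3-furyl member it is a five-membered furan ring, linked through a carbon that has no bond to the furan oxygen. Each product carries no formal charges as drawn and has a five-membered tetrazole ring fused to the six-membered pyridine ring. The two rings of each product share C1 and N8, and the changed group stays on the carbon beside N8.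

No structure is optimised anew for the other kind of energy: geometries and harmonic frequencies are those of B3LYP-D3(BJ)/def2-SVP; either member's barrier starts from the reactant at its lowest located minimum; gaps of 1.0 kcal/mol or less are left uncalled; the level and the medium stay the same throughout: B3LYP-D3(BJ)/def2-SVP, in the gas phase; for the free energies every molecule counts as an ideal gas at 1 atm and 298.15 K.

In electronic energy the calculation gives 20.9 kcal/mol for the 3-fluorophenyl member and 19.6 kcal/mol for the 3-furyl member; between the two lies a gap of 1.3 kcal/mol, the 3-furyl member being the lower.

The barriers in free energy are 21.7 kcal/mol for the 3-fluorophenyl member and 20.1 kcal/mol for the 3-furyl member: the 3-furyl member has the lower one, by 1.6 kcal/mol.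

With the change of the kind of energy the 3-fluorophenyl member's barrier moves by +0.8 kcal/mol and the 3-furyl member's by +0.5 kcal/mol; the 3-furyl member's barrier less the 3-fluorophenyl member's makes a gap of -1.3 kcal/mol before the change and of -1.6 kcal/mol after, a move of 0.3 kcal/mol.

Over 424 counted pairs, made of 368 reactions of this class, a single barrier moves by a median of 0.3 kcal/mol, the gap of a pair by a median of 0.1 kcal/mol, signs left aside; eight of ten gaps keep within 0.3 kcal/mol; of the 82 pairs whose gap is called in electronic energy, the order is kept in free energy by 79, turned round by none and too close to call for 3; this pair is among those counted.

As for a further pair of this class, the gap in electronic energy carries over to free energy as it is, within 0.3 kcal/mol in eight cases of ten; a barrier by itself moves by 0.3 kcal/mol in the median, at least twice as far as a gap (0.1 kcal/mol); how true the harmonic treatment is lies outside these numbers.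

For this pair the gap's move is 0.3 kcal/mol: within the 0.3 kcal/mol of eight in ten; the order of the two holds, with the 3-furyl member the lower in electronic energy as in free energy.

How often such an estimate holds was counted on some computed cases of the class; for further cases it may hold less often.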